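`O=[C:6]1[O:9][CH2:3][C@H:2]1OC(F)(F)F`

Which groups sit on the reacting atoms? C2 carries one hydrogen and the trifluoromethoxy group, joined to it through that group's oxygen. C3 is a methylene carbon. C6 is a carbonyl carbon, and O9 is the oxygen bonded to it, so C6 and O9 belong to an ester group. C2 is the one stereocentre of the reactant.

How are these atoms linked? The reactant `O=[C:6]1[O:9][CH2:3][C@H:2]1OC(F)(F)F` is a four-membered ring of three carbons and one oxygen. Going round it, C2 is bonded to C3, C3 to O9, O9 to C6, and C6 back to C2. The carbonyl oxygen on C6 stands outside the ring and carries no label. Neutral atoms are drawn throughout, with no formal charge anywhere.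

What does the reaction do to this ring? It is drawn as `O=[C:6]1[O:9][CH2:3][C@H:2]1OC(F)(F)F>>O=[C:6]=[CH:2]OC(F)(F)F.[O:9]=[CH2:3]`. Two bonds break, C2-C3 and O9-C6, and these two share no atom. No bond forms between atoms that were apart. C2-C6 rises to a double bond, and C3-O9 rises to a double bond. One molecule gives two, the ketene `O=C=COC(F)(F)F` and formaldehyde `C=O`.

Which atoms end up in which product? The ketene holds C2, C6 and the carbonyl oxygen, and C2 still bears its hydrogen and the trifluoromethoxy group. In the ketene C6 has two double bonds, one to C2 and one to its oxygen, and C2 is no longer a stereocentre. Formaldehyde holds C3 and O9, with the two hydrogens of the methylene carbon still on C3. The bonds within the trifluoromethoxy group stand on neither side of the change.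

No structure was relaxed in a solvent: each number there rests on single points at the gas-phase geometries and is set against the gas phase; energies are electronic, at B3LYP-D3(BJ)/def2-SVP, the barrier counted from the minimum at the reactant end of the path; 0.5 kcal/mol or less counts as about the same.

The calculation finds a barrier of 53.7 kcal/mol in the gas phase for this cleavage of the ring.

In the conductor-like model acetonitrile raises the barrier by 1.0 kcal/mol and toluene raises it by 0.6 kcal/mol.

In SMD acetonitrile raises the barrier by 1.8 kcal/mol and toluene raises it by 1.3 kcal/mol.

Between the conductor-like model and SMD the barrier differs most for acetonitrile: by 0.8 kcal/mol, SMD's being the higher.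

By charge is meant the IAO charge.

The labelled atoms are the four ring atoms C2, C3, C6 and O9 as drawn, where C2-C3 and O9-C6 break while C2-C6 and C3-O9 each rise to a double bond.

The labelled atoms bear 0.13 e more charge, whatever its sign, at the transition state than at the reactant end of the path.

Take 100 steps computed alike whose labelled atoms bear over 0.10 e more charge, signs aside, at the transition state: acetonitrile in the conductor-like model lowers the barrier in 64 of them, leaves it about the same in 20 and raises it in 16; this step is among the 16 with the higher barrier; in SMD acetonitrile raises this step's barrier.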